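`C=C[C:2]#[N+:8][O-:7].C[C:3](C)=[N:4]CC#N`

A vinyl group sits on C2 of `C=C[C:2]#[N+:8][O-:7]`, where C2 is triple-bonded to N8 and N8 carries O7; two methyl groups sit on C3 of `C[C:3](C)=[N:4]CC#N`, and N4, at the other end of its double bond, bears a cyanomethyl group. The product side is `C=C[C:2]1=[N:8][O:7][C:3](C)(C)[N:4]1CC#N`. The step drawn here, read from left to right, is a 1,3-dipolar cycloaddition of a nitrile oxide to an imine.

The nitrile oxide is a chain of three atoms, C2, N8 and O7, with C2 and O7 as its ends; N8 bears a formal positive charge and O7 a formal negative charge. The imine offers the two atoms of its double bond, C3 and N4. Two bonds form and none breaks: the new bond C2-N4 joins the nitrile oxide carbon to the imine nitrogen, and the new bond O7-C3 joins the oxygen to the imine carbon. C2-N8 is drawn triple on the reactant side and double on the product side, and N4-C3 drops to a single bond. The product is one neutral molecule with a ring of five atoms, in the sequence C2, N8, O7, C3, N4, and it carries no formal charges. In it C3 has four neighbours, the two methyl carbons, O7 and N4, and N4 has three carbon neighbours, C2, C3 and the methylene carbon of the cyanomethyl group.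

By reaction energy is meant the difference between the separate, relaxed molecules of the two sides; electronic energies in the gas phase are used throughout; the geometries come from B3LYP-D3(BJ)/def2-SVP and stay the same at both levels. From B3LYP-D3(BJ)/def2-SVP to ωB97M-V/def2-TZVP this step's reaction energy goes from -39.4 kcal/mol to -44.1 kcal/mol, a shift of -4.7 kcal/mol. In this class, with 74 steps counted, the median shift is -4.7 kcal/mol, with eight of ten between -6.1 kcal/mol and -3.9 kcal/mol; among those counted, this step lies inside that span. For a further step in this class, take 4.7 kcal/mol off its reaction energy at B3LYP-D3(BJ)/def2-SVP to estimate the one at ωB97M-V/def2-TZVP, allowing 1.4 kcal/mol (how far that span reaches from its median); that margin is on the change of level alone. On this step -39.4 kcal/mol less 4.7 kcal/mol gives -44.1 kcal/mol, which is the value computed at ωB97M-V/def2-TZVP to the tenth.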